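`COC(OC)[C:1](/[CH:9]=[CH:7]\[CH:4]=[CH2:6])=[C:5]=O`

A dimethoxymethyl group and an open chain of four carbons sit on C1, the substituted end of the ketene, in this step: `COC(OC)[C:1](/[CH:9]=[CH:7]\[CH:4]=[CH2:6])=[C:5]=O>>COC(OC)[C:1]1=[CH:9][CH:7]=[CH:4][CH2:6][C:5]1=O`. As drawn, from left to right, this step is a six-electron ring closure of a dienylketene to a cyclohexa-2,4-dienone.

What does the reactant hold at its reacting atoms? In `[CH2:6]=[CH:4]/[CH:7]=[CH:9]\[C:1](=[C:5]=O)C(OC)OC`, C1 is double-bonded to C5, and C5 is double-bonded to its oxygen. C5 bears nothing beyond C1 and that oxygen. The chain runs from C1 through C9, C7 and C4 to C6. C9-C7 and C4-C6 are its two double bonds, and the single bond C7-C4 joins them. C9, C7 and C4 each bear one hydrogen, and C6 is a methylene end with two. The double bond between C9 and C7 is drawn with C1 and C4 on the same side.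

Which bonds change? One bond is new: C5-C6 forms, joining the central carbon of the ketene to the end of the chain. No bond breaks. C5-C1 drops to a single bond. C9-C7 drops to a single bond. C4-C6 drops to a single bond. C1-C9 rises to a double bond. C7-C4 rises to a double bond. The dimethoxymethyl group keeps all its bonds.

What is new in the product? The molecule `COC(OC)[C:1]1=[CH:9][CH:7]=[CH:4][CH2:6][C:5]1=O` has a six-membered ring of C1, C9, C7, C4, C6 and C5. C5 is now a ring ketone carbon, C6 is a ring methylene, and C1 bears the dimethoxymethyl group beside that ketone.

Gas phase, electronic energies, barriers from the reactant at its lowest located minimum; the geometries come from B3LYP-D3(BJ)/def2-SVP. This step's barrier is 9.2 kcal/mol at B3LYP-D3(BJ)/def2-SVP and 10.5 kcal/mol at B3LYP-D3(BJ)/def2-TZVP: it moves by +1.3 kcal/mol. Its class, 63 steps computed alike, has a median of +1.3 kcal/mol for that change, with eight of ten from +0.9 kcal/mol to +1.7 kcal/mol: this step lies inside that span. A next step of this class computed alike: its barrier at B3LYP-D3(BJ)/def2-SVP plus the class's median, give or take 0.4 kcal/mol, is what to expect at B3LYP-D3(BJ)/def2-TZVP: it held in eight of ten or more of these steps. For this step too the sum came within the allowance: 10.5 kcal/mol, 0.0 kcal/mol from its barrier at B3LYP-D3(BJ)/def2-TZVP.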